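The ring of atoms in which the bonds change holds five atoms at the transition state of `C/[CH:1]=[S+:9]/[O-:8].C[C:6]#[C:5]c1ccoc1>>C[C@H:1]1[S:9][O:8][C:5](c2ccoc2)=[C:6]1C`: C1, S9 and O8 of one molecule, C5 and C6 of the other.

What does each molecule bring to that ring? In `C/[CH:1]=[S+:9]/[O-:8]`, C1 bears a methyl group and a hydrogen and is drawn doubly bonded to S9, which carries a formal positive charge. S9 is singly bonded to O8, which carries a formal negative charge. In `C[C:6]#[C:5]c1ccoc1`, a triple bond joins C5 and C6. C5 bears the furan ring at its third position, and C6 bears a methyl group.

Which ends meet? C1 and O8 are the two ends of the chain of three atoms, and C5 and C6 are the two ends of the triple bond. In the product `C[C:6]1=[C:5](c2ccoc2)[O:8][S:9][C@@H:1]1C`, C1 is bonded to C6 and O8 is bonded to C5. So the carbon with the methyl group on one molecule meets the carbon with the methyl group on the other, and the oxygen goes to the carbon that bears the furan ring.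

What becomes of the bonds? C1-C6 forms and O8-C5 forms, and these two new bonds close a ring that runs from C1 through S9, O8, C5 and C6 back to C1. C1-S9 drops to a single bond, and C6-C5 drops to a double bond. The formal charges drawn on S9 and O8 are gone from the product. C1 becomes a stereocentre, drawn with one defined configuration.

How high is the barrier for this step?

Energies are electronic, at B3LYP-D3(BJ)/def2-SVP; the barrier is counted from the complex of the two partners; each number in a solvent rests on single points at the gas-phase geometries and is set against the gas phase; 0.5 kcal/mol or less counts as about the same.

The calculation gives this step a barrier of 21.7 kcal/mol in the gas phase.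

The conductor-like model raises the barrier by 0.9 kcal/mol in acetonitrile and raises it by 0.5 kcal/mol in toluene: the second counts as about the same as in the gas phase.

SMD raises the barrier by 0.7 kcal/mol in acetonitrile and raises it by 0.4 kcal/mol in toluene: the second counts as about the same as in the gas phase.

The conductor-like model and SMD lie within 0.5 kcal/mol of each other in the barrier, for each solvent.

The charges are IAO charges.

The labelled atoms are C1, S9 and O8 of one molecule and C5 and C6 of the triple bond, and at them C1-C6 and O8-C5 form while C1-S9 drops to a single bond and C6-C5 drops to a double bond.

At the transition state the labelled atoms bear 0.34 e less charge, signs aside, than at the reactant end of the path.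

Take 100 steps computed alike whose labelled atoms bear over 0.10 e less charge, signs aside, at the transition state: acetonitrile in the conductor-like model lowers the barrier in 30 of them, leaves it about the same in 35 and raises it in 35; this step is among the 35 with the higher barrier; in SMD acetonitrile raises this step's barrier. On the same geometries the more reliable ωB97M-V/def2-TZVP gives this step a gas-phase barrier of 28.8 kcal/mol.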